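`C[C:8]1=[C:6](c2c(F)c(F)c(F)c(F)c2F)[CH2:1][O:2][S@:3](=O)[CH2:7]1>>C[C:8]([C:6](c1c(F)c(F)c(F)c(F)c1F)=[CH2:1])=[CH2:7].O=[S:3]=[O:2]`

`C[C:8]1=[C:6](c2cccc([N+](=O)[O-])c2)[CH2:1][O:2][S@:3](=O)[CH2:7]1>>C[C:8]([C:6](c1cccc([N+](=O)[O-])c1)=[CH2:1])=[CH2:7].O=[S:3]=[O:2]`

As drawn, from left to right, either reaction is a retro-hetero-Diels-Alder loss of sulfur dioxide from a sultine to a diene.

The pentafluorophenyl member and the 3-nitrophenyl member share one ring skeleton. Six atoms make up the ring, in the sequence C1, O2, S3, C7, C8, C6, and the bond from C6 to C1 closes it. C1 and C7 are methylene carbons, and a double bond joins C6 and C8. S3 carries a second oxygen outside the ring, and C8 carries a methyl group. In both members two bonds break, C7-S3 and C1-O2, and no pair of atoms that was apart becomes bonded. The remaining bonds of the ring change their order as drawn. C7-C8 rises to a double bond, and so does C6-C1. O2-S3 also rises to a double bond, and C8-C6 drops to a single bond. The one group that differs is the aryl ring on C6. In the pentafluorophenyl member, fluorine occupies all five free positions of that ring. In the 3-nitrophenyl member, a single nitro group stands at a meta position and the other free positions bear hydrogen. This group is attached directly to a reacting atom: C6 has two ring bonds that change order, and it is the neighbour of C1, which loses O2. The products are sulfur dioxide, made of S3, O2 and the second oxygen, and a diene with the chain C7, C8, C6, C1, which keeps the methyl group on C8 and the aryl group on C6.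

A barrier means, for both members, the height above the reactant at its lowest located minimum; two barriers that lie 1.0 kcal/mol or less apart count as too close to call; every barrier below is an electronic energy in the gas phase; each structure is the one optimised at B3LYP-D3(BJ)/def2-SVP, whatever the level of its energy.

For the pentafluorophenyl member the barrier at B3LYP-D3(BJ)/def2-SVP is 20.5 kcal/mol, for the 3-nitrophenyl member it is 17.6 kcal/mol; between the two lies a gap of 2.9 kcal/mol, the 3-nitrophenyl member being the lower.

The barriers at B3LYP-D3(BJ)/def2-TZVP are 16.7 kcal/mol for the pentafluorophenyl member and 14.2 kcal/mol for the 3-nitrophenyl member: the two lie 2.5 kcal/mol apart, and the 3-nitrophenyl member has the lower barrier.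

From B3LYP-D3(BJ)/def2-SVP to B3LYP-D3(BJ)/def2-TZVP the pentafluorophenyl member's barrier moves by -3.8 kcal/mol and the 3-nitrophenyl member's by -3.4 kcal/mol: the gap (the 3-nitrophenyl member's barrier less the pentafluorophenyl member's) goes from -2.9 kcal/mol to -2.5 kcal/mol and so moves by 0.4 kcal/mol.

With 240 pairs of 221 reactions of this class counted, the same change of level moves a barrier by 4.4 kcal/mol in the median and a pair's gap by 0.3 kcal/mol, sizes without sign; eight of ten gaps move by 1.0 kcal/mol or less; where the gap is called at B3LYP-D3(BJ)/def2-SVP, in 117 pairs, the order holds at B3LYP-D3(BJ)/def2-TZVP in 105, turns in none and is too close to call in 12; this pair is among those counted.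

As for a further pair of this class, the estimate of the gap at B3LYP-D3(BJ)/def2-TZVP is the gap at B3LYP-D3(BJ)/def2-SVP, to within 1.0 kcal/mol in eight cases of ten; a single barrier is another matter: its median move, 4.4 kcal/mol, is at least twice the gap's, 0.3 kcal/mol; these numbers leave aside how near either level comes to the truth.

This pair's gap moves by 0.4 kcal/mol, within the allowance of 1.0 kcal/mol; and the order stands: the lower barrier is the 3-nitrophenyl member's at B3LYP-D3(BJ)/def2-SVP and at B3LYP-D3(BJ)/def2-TZVP.

How often such an estimate holds was counted on some computed cases of the class; for further cases it may hold less often.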